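I start with the drawn structures. `O=[C:7]=[CH:2]Cl` has a carbonyl oxygen on C7. C7 is doubly bonded to C2, and C2 bears a chlorine and a hydrogen. `C1C[CH:4]=[CH:5]1` is a four-membered ring, with C4 and C5 joined by its one double bond and two methylene groups closing the ring. The product is `O=[C:7]1[C@@H:2](Cl)[C@@H:4]2CC[C@H:5]12`.

I go through the bonds. C2-C4 forms. C7-C5 forms. C2-C7 drops to a single bond. C5-C4 drops to a single bond. The product therefore holds a second four-membered ring, joined to the old one along a shared edge. The carbonyl oxygen stays where it was, and so does the chlorine.

Now my questions. How high is the saddle point above the two molecules? And which number do I mean when I say that? One saddle point, several kinds of energy. I need a convention before I quote anything: what follows is electronic energy at ωB97M-V/def2-TZVP on geometries from B3LYP-D3(BJ)/def2-SVP in the gas phase wherever nothing else is named, with each barrier counted from the separated molecules.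

I begin with the bare quantity. The computed climb is a barrier of 18.2 kcal/mol in electronic energy above the separated molecules at ωB97M-V/def2-TZVP//B3LYP-D3(BJ)/def2-SVP in the gas phase.

Next I put in the vibrations at rest. Here going from electronic energy to electronic energy with zero-point energy at B3LYP-D3(BJ)/def2-SVP in the gas phase raises the barrier, counted from the separated molecules, by 1.5 kcal/mol. That leaves me with a barrier of 19.7 kcal/mol in electronic energy with zero-point energy above the separated molecules at ωB97M-V/def2-TZVP//B3LYP-D3(BJ)/def2-SVP in the gas phase.

Then the thermal terms. For these, going from electronic energy to enthalpy at B3LYP-D3(BJ)/def2-SVP in the gas phase moves the barrier, counted from the separated molecules, by 0.7 kcal/mol, which counts as about the same. I write down a barrier of 18.9 kcal/mol in enthalpy above the separated molecules at ωB97M-V/def2-TZVP//B3LYP-D3(BJ)/def2-SVP in the gas phase.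

Now the step to free energy. In the calculation, going from electronic energy to free energy (harmonic, 1 atm) at B3LYP-D3(BJ)/def2-SVP in the gas phase raises the barrier, counted from the separated molecules, by 13.7 kcal/mol. The saddle point now stands at a barrier of 31.9 kcal/mol in free energy (harmonic, 1 atm) above the separated molecules at ωB97M-V/def2-TZVP//B3LYP-D3(BJ)/def2-SVP in the gas phase.

What about the standard state? For a free energy of dissolved species, the standard state is the agreed reference concentration of one mole of each species per litre. On that reference, going from electronic energy to free energy (harmonic, 1 M) at B3LYP-D3(BJ)/def2-SVP in the gas phase raises the barrier, counted from the separated molecules, by 11.8 kcal/mol. I note a barrier of 30.0 kcal/mol in free energy (harmonic, 1 M) above the separated molecules at ωB97M-V/def2-TZVP//B3LYP-D3(BJ)/def2-SVP in the gas phase.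

One item remains, the treatment of the low modes. What does it do to the number? With it, and on the molar reference, the result is a barrier of 30.1 kcal/mol in free energy (low modes after Grimme, 1 M) above the separated molecules at ωB97M-V/def2-TZVP//B3LYP-D3(BJ)/def2-SVP in the gas phase. With the same treatment on the pressure reference, I get a barrier of 32.0 kcal/mol in free energy (low modes after Grimme, 1 atm) above the separated molecules at ωB97M-V/def2-TZVP//B3LYP-D3(BJ)/def2-SVP in the gas phase.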